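How far along its path does the saddle point of this step lie, and where does that stand among the steps of its class?

Let us begin at the reactant end of the path, before any bond has started to change. The reaction as drawn is `C[C@@:5]1(c2ccc(Cl)cc2)[CH:7]=[CH:1][CH2:9][S:4]1(=O)=O>>C/[C:5](c1ccc(Cl)cc1)=[CH:7]\[CH:1]=[CH2:9].O=[S:4]=O`. The step drawn here, read from left to right, is a cheletropic loss of sulfur dioxide from a 3-sulfolene to a diene.

Take the left side atom by atom. The reactant, `C[C@@:5]1(c2ccc(Cl)cc2)[CH:7]=[CH:1][CH2:9][S:4]1(=O)=O`, is a five-membered ring of one sulfur and four carbons, and the ring runs S4, C5, C7, C1, C9 and back to S4. S4 carries two oxygens, each drawn with a double bond, and it is bonded to two ring carbons, C5 and C9. Those two carbons are the ones to watch, and they differ as drawn. C5 carries a methyl group and a para-chlorophenyl group, so it has no hydrogen and is a stereocentre, with S4 and C7 as its ring neighbours. C9 is a methylene group with two hydrogens, between S4 and C1. Between C5 and C9 lie C7 and C1, joined by the ring's one carbon-carbon double bond, each with one hydrogen and no other group.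

Now read across to the right side. Two bonds break: C5-S4 and C9-S4. The sulfur leaves the ring with its two oxygens and stands alone as `O=S=O`. What remains of the ring is an open chain of four carbons, `[CH2:9]=[CH:1]/[CH:7]=[C:5](\C)c1ccc(Cl)cc1`, in the order C5, C7, C1, C9. C5-C7 rises to a double bond. C1-C9 rises to a double bond. C7-C1 drops to a single bond. Every change among the carbons happens between atoms already bonded in the ring, and one molecule gives two. The groups travel unchanged: in the diene, C5 carries the methyl and para-chlorophenyl groups at one end of the chain, and C9 stands at the other end as a terminal methylene group with its two hydrogens. So the two bonds that break run from the same sulfur to two different carbons: C5 with its methyl and para-chlorophenyl groups, C9 with its two hydrogens.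

Counted from the minimum at the reactant end of the path, the energies are electronic, at B3LYP-D3(BJ)/def2-SVP in the gas phase; how far a bond has come is measured by the share made of its change in Wiberg bond order from end to end of the path. This step's barrier is 17.7 kcal/mol and its reaction energy -1.6 kcal/mol. The saddle point in numbers: C5-S4 2.47 Å (bond order 0.24) and C9-S4 2.27 Å (bond order 0.37). At the saddle point the two breaking bonds have come 59% of their way on the mean; its class, 408 steps computed alike, has a median of 54%, with eight of ten from 50% to 58%: this step lies at the upper edge of that span, within a point of its end. Of these steps the half with a reaction energy of +1.1 kcal/mol or under has its saddle points at a median of 54%, the other half at 55%: within a point of each other: in this class the two halves do not part; this step is of the half with the lower reaction energies. Beside two other classes computed alike, from the most downhill on, each with its median reaction energy and the median of how far the bonds have come at its saddle points: a 1,3-dipolar cycloaddition of a nitrile sulfide to an alkyne, 205 steps: -75.4 kcal/mol, 18%; a transfer of two hydrogens from formic acid to a carbonyl group, drawn as one step, 66 steps: -17.7 kcal/mol, 42%; this step's class, 408 steps: +1.1 kcal/mol, 54%. On a next step of this step's class allow for 4 points to either side of the class's median: eight of ten or more of its steps lie within that. On the same geometries the more reliable ωB97M-V/def2-TZVP gives this step a barrier of 32.3 kcal/mol and a reaction energy of +11.3 kcal/mol. In electronic energy the step is therefore uphill, not downhill. At ωB97M-V/def2-TZVP the median reaction energy for this step's class would be about +14 kcal/mol in place of +1.1 kcal/mol. At ωB97M-V/def2-TZVP the median reaction energy for the 1,3-dipolar cycloaddition of a nitrile sulfide to an alkyne would be about -83 kcal/mol in place of -75.4 kcal/mol.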